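At the reactant end of the path two molecules lie side by side as a complex, with every bond still as drawn. One is `C[C:7]#[N+:2][CH2-:4]`, in which a methylene carbon C4 carries a formal negative charge, the nitrogen N2 next to it a formal positive charge, and C7 is tied to N2 by a triple bond and bears a methyl group. The other is `CC/[CH:3]=[CH:8]/C=O`, whose double bond C3-C8 has an ethyl group on C3 and an aldehyde group on C8.

What has to happen to reach the product `CC[C@H:3]1[C:7](C)=[N:2][CH2:4][C@@H:8]1C=O`? The bond C7-C3 forms and the bond C4-C8 forms, so a five-membered ring closes. Inside that ring C3-C8 drops to a single bond and C7-N2 drops to a double bond. The ethyl group and the aldehyde group end up on neighbouring ring carbons.

Three things are open. Where on the path does the transition state lie? How do the two new bonds stand at chosen points along the way? How high is the barrier?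

Two conventions are needed to follow the path. In what comes next, by bond order is meant the Wiberg bond order in the IAO basis. As for the energies, energies are given in electronic energy at B3LYP-D3(BJ)/def2-SVP in the gas phase, unless something else is named, and a barrier is counted from the complex of the two partners.

The place to look at the start of the bond-changing stretch is the pair of gaps between the molecules, from C7 to C3 and from C4 to C8. In the calculation, 1% into the stretch of the path in which the bonds change, the electronic energy at B3LYP-D3(BJ)/def2-SVP in the gas phase stands at 2.2 kcal/mol above the complex of the two partners; C7-C3 is 2.71 Å long (bond order 0.09), C4-C8 is 3.06 Å long (0.04).

How does the change unfold from here, in separate episodes or otherwise? On this the computed path is plain: along the path the bonds change in one stage.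

Where is the top of the climb? According to the calculation, the transition state lies at 35% of the stretch of the path in which the bonds change. The geometry there has the aldehyde C=O turned s-trans to the reacting double bond C3-C8. On the question of its character, judged by how far the bond changes have come, the transition state is early.

The next thing to inspect is the same two gaps at a point beyond the transition state, with the energy alongside. There, 50% into the stretch of the path in which the bonds change, the electronic energy at B3LYP-D3(BJ)/def2-SVP in the gas phase stands at 2.1 kcal/mol above the complex of the two partners; C7-C3 is 2.14 Å long (bond order 0.45), C4-C8 is 2.53 Å long (0.27).

When does each new bond pass the middle of its own change? For the one, C7-C3 reaches half of its change at 53% of the stretch of the path in which the bonds change. For the other, C4-C8 reaches half of its change at 65% of that stretch.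

What remains is the height of the barrier itself. The computed path yields a barrier in electronic energy above the complex of the two partners at B3LYP-D3(BJ)/def2-SVP in the gas phase that comes to 4.1 kcal/mol. A second calculation gives a barrier in electronic energy above the complex of the two partners at ωB97M-V/def2-TZVP//B3LYP-D3(BJ)/def2-SVP in the gas phase that comes to 6.2 kcal/mol.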